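`O=[c:9]1[o:2][n:8][c:6](-[c:5]2c(F)c(F)c(F)c(F)c2F)[o:1]1`

Which of the bonds C5-N8, C5-C6, N8-O2 and C9-O1 have to be made, and which broken, in `O=[c:9]1[o:2][n:8][c:6](-[c:5]2c(F)c(F)c(F)c(F)c2F)[o:1]1>>O=[C:9]=[O:2].Fc1c(F)c(F)[c:5]([N:8]=[C:6]=[O:1])c(F)c1F`? The step drawn here, read from left to right, is a loss of carbon dioxide from a dioxazolone to an isocyanate (the Lossen type).

What does the reactant look like? In `O=[c:9]1[o:2][n:8][c:6](-[c:5]2c(F)c(F)c(F)c(F)c2F)[o:1]1`, the dioxazolone is a five-membered ring of C9, O2, N8, C6 and O1. C9 is bonded to both ring oxygens, O2 and O1, and carries a third oxygen outside the ring as a carbonyl group. N8 has a single bond to O2 and a double bond to C6. C6 is bonded to O1 and, outside the ring, to C5.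

What sits on C5? C5 belongs to a pentafluorophenyl ring: it bears no fluorine, and each of the other five carbons of that ring bears one fluorine atom. These five fluorine atoms are drawn in the same places on both sides of the arrow.

Which bonds break? Three do: N8-O2 and C9-O1 within the five-membered ring, and C5-C6 between the two rings. Cutting N8-O2 and C9-O1 divides the ring into two pieces, one of C9, O2 and the carbonyl oxygen, the other of N8, C6 and O1.

Which bond forms? One does: C5-N8, which places the aryl group on nitrogen.

What is new in the products? O2-C9 rises to a double bond, and C9 now bears two doubly bonded oxygens in `O=C=O`. C6-O1 rises to a double bond as well. In `[O:1]=[C:6]=[N:8][c:5]1c(F)c(F)c(F)c(F)c1F`, C6 now bears two double bonds, to N8 and O1, and N8 bears the aryl group.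

Barriers from the reactant at its lowest located minimum, in electronic energy, in the gas phase, on geometries optimised at B3LYP-D3(BJ)/def2-SVP. This step's barrier reads 37.5 kcal/mol at B3LYP-D3(BJ)/def2-SVP and 40.4 kcal/mol at ωB97M-V/def2-TZVP, a move by +2.9 kcal/mol. The 132 steps of its class computed alike show +3.4 kcal/mol in the median for that change, eight of ten between +2.7 kcal/mol and +4.7 kcal/mol: this step lies inside that span. A next step of this class computed alike: its barrier at B3LYP-D3(BJ)/def2-SVP plus the class's median, give or take 1.3 kcal/mol, is what to expect at ωB97M-V/def2-TZVP: it held in eight of ten or more of these steps. Held against this step: the sum, 40.9 kcal/mol, lies 0.5 kcal/mol from the barrier at ωB97M-V/def2-TZVP, 40.4 kcal/mol: inside the allowance.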